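`CC(C)C[C:6](=O)[O:5]/[C:1](C)=[N:2]/C>>CC(C)C[C:6](=O)[N:2](C)[C:1](C)=[O:5]`

`COc1ccc([C:6](=O)[O:5]/[C:1](C)=[N:2]/C)cc1>>COc1ccc([C:6](=O)[N:2](C)[C:1](C)=[O:5])cc1`

Read from left to right, both reactions drawn here are of one class: each is a Mumm rearrangement.

The isobutyl member and the 4-methoxyphenyl member share one reacting core. In each reactant, C1 carries a methyl group and is joined to O5 by a single bond and to N2 by a double bond, and N2 carries a methyl group of its own. O5 links C1 to C6, a carbonyl carbon, and each reactant is thus an imidate whose oxygen bears an acyl group. The bond changes are the same in both reactions and take place within one molecule: N2-C6 forms and O5-C6 breaks, C1-O5 rises to a double bond, and C1-N2 drops to a single bond. Each product is an imide, in which N2 bears its methyl group and two acyl groups: the acetyl group built on C1 and O5, and the acyl group built on C6. The one group that is changed sits directly on C6, an atom at which one bond forms and another breaks. In the isobutyl member it is an isobutyl group, attached to C6 through its methylene carbon. In the 4-methoxyphenyl member it is a benzene ring attached directly to C6, with a methoxy group para to that attachment.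

The energies at both levels rest on the geometries optimised at B3LYP-D3(BJ)/def2-SVP; which barrier is the lower is said only for gaps over 1.0 kcal/mol; the two barriers have one kind of zero: the reactant at its lowest located minimum; all barriers here are electronic energies in the gas phase.

The isobutyl member comes to a barrier of 18.7 kcal/mol at B3LYP-D3(BJ)/def2-SVP, the 4-methoxyphenyl member to one of 21.9 kcal/mol; the gap is 3.2 kcal/mol, and the lower barrier is the isobutyl member's.

For the isobutyl member the barrier at ωB97M-V/def2-TZVP is 20.3 kcal/mol, for the 4-methoxyphenyl member it is 23.0 kcal/mol, a gap of 2.7 kcal/mol with the isobutyl member as the lower.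

Going from B3LYP-D3(BJ)/def2-SVP to ωB97M-V/def2-TZVP, the barrier of the isobutyl member moves by +1.6 kcal/mol, that of the 4-methoxyphenyl member by +1.1 kcal/mol; with its sign, as the 4-methoxyphenyl member's barrier less the isobutyl member's, the gap reads +3.2 kcal/mol and then +2.7 kcal/mol: a move of 0.5 kcal/mol.

Over 136 counted pairs, made of 109 reactions of this class, a barrier's move has a median size of 1.9 kcal/mol, a gap's move one of 0.5 kcal/mol, and eight of ten gaps move by no more than 0.9 kcal/mol; the order that is called at B3LYP-D3(BJ)/def2-SVP, in 70 pairs, stands at ωB97M-V/def2-TZVP in 63, is turned round in none and is too close to call in 7; this pair is among those counted.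

As for a further pair of this class, carry the gap over from B3LYP-D3(BJ)/def2-SVP to ωB97M-V/def2-TZVP unchanged and allow 0.9 kcal/mol, which covers eight cases of ten; a barrier by itself moves by 1.9 kcal/mol in the median, at least twice as far as a gap (0.5 kcal/mol); the 0.9 kcal/mol comes from the spread of the gaps' moves and holds nothing of the error of either level.

For this pair the gap's move is 0.5 kcal/mol: within the 0.9 kcal/mol of eight in ten; the pair's order holds: the isobutyl member has the lower barrier at B3LYP-D3(BJ)/def2-SVP and at ωB97M-V/def2-TZVP.

How often such an estimate holds was counted on some computed cases of the class; for further cases it may hold less often.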